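Note to self: start from what sits on the reacting atoms, straight off the drawing: `CC(=O)[N-:9][N+:3](C)=[CH2:2].Cl[C:1]#[CH:8]>>CC(=O)[N:9]1[N:3](C)[CH2:2][CH:8]=[C:1]1Cl`.

The step drawn here, read from left to right, is a 1,3-dipolar cycloaddition of an azomethine imine to an alkyne.

The azomethine imine `[CH2:2]=[N+:3](C)[N-:9]C(C)=O` is a chain of three reacting atoms: N9, N3 and C2. N9 carries the formal negative charge and an acetyl group, with the carbonyl carbon bonded straight to N9. N3 carries the formal positive charge and a methyl group, and it is double-bonded to C2. C2 is a plain methylene end with two hydrogens on it. The alkyne `[CH:8]#[C:1]Cl` has just two carbons: C1 bears the chlorine, C8 bears a hydrogen, and a triple bond joins them. So the two partners offer different ends: a methylene carbon and an acylated nitrogen on one side, a hydrogen-bearing carbon and a chlorine-bearing carbon on the other.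

The pairing as drawn is C2 with C8 and N9 with C1. Two bonds form in the same step, C2-C8 and N9-C1. C2-N3 drops to a single bond, and C8-C1 drops to a double bond.

What is new in the product `CC(=O)[N:9]1[C:1](Cl)=[CH:8][CH2:2][N:3]1C` is a five-membered ring of two nitrogens and three carbons, with both formal charges gone. C1 now bears chlorine and N9 and keeps a double bond to C8, while C2 is a ring methylene linking N3 and C8. N9 keeps its acetyl group as an amide nitrogen, and N3 keeps its methyl group.

Barriers from the separated molecules, in electronic energy, in the gas phase, on geometries optimised at B3LYP-D3(BJ)/def2-SVP.

-0.6 kcal/mol: by so much this step's barrier moves from M06-2X/def2-TZVP, 13.8 kcal/mol, to ωB97M-V/def2-TZVP, 13.2 kcal/mol.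

Its class, 53 steps computed alike, has a median of -0.8 kcal/mol for that change, with eight of ten from -1.3 kcal/mol to -0.4 kcal/mol: this step lies inside that span.

A next step of this class computed alike: its barrier at M06-2X/def2-TZVP plus the class's median, give or take 0.5 kcal/mol, is what to expect at ωB97M-V/def2-TZVP: it held in eight of ten or more of these steps.

This step's own sum, 13.0 kcal/mol, misses its barrier at ωB97M-V/def2-TZVP by 0.2 kcal/mol: within the allowance; without the median added the miss is 0.6 kcal/mol; this step is one of the 53 steps counted.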